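What has to change among the bonds in `C[C:4](C)([C:5](N)=[O:8])[NH:1]N>>C[C:4]1(C)[O:8][C:5]1(N)[NH:1]N`, and what can be said of its barrier?

N1-C5 and C4-O8 have to form, C4-N1 has to break, and C5-O8 drops to a single bond. A class means here the same pattern of bonds that form, break or change their order, between the same elements; its members are steps of two public data sets, computed anew.

Let us take the reactant slowly, group by group. It is a neutral open-chain molecule, and the drawing shows no ring and no formal charge. C4 holds four substituents and no hydrogen: two methyl groups, N1 and C5. C5 is the carbonyl carbon of a primary amide, so it bears O8 through a double bond, an amino group, and its single bond to C4. N1 bears one hydrogen and a terminal amino group, and with that amino group it makes up a hydrazino group. N1 and O8 therefore stand on neighbouring carbons, and these two carbons are the centre of the whole change.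

Now read the bond list against those groups. The hydrazino group leaves C4 and is bound to C5 in the product, through the same atom N1. C4 exchanges N1 for O8, so it still holds four substituents. O8 stays bound to C5 through a single bond, and it is now bound to C4 as well. The single bond between the two carbons stays as drawn, and so does the nitrogen-nitrogen bond. N1 keeps its one hydrogen, and the drawing shows no hydrogen moving anywhere. At the saddle point the reacting atoms form a ring of four atoms.

The product is an epoxide: its new three-membered ring holds C4, O8 and C5, with the two methyl groups on C4 and both nitrogen substituents on C5.

On geometries from B3LYP-D3(BJ)/def2-SVP throughout: electronic energies in the gas phase, with barriers from the minimum at the reactant end of the path. This step's barrier reads 74.7 kcal/mol at B3LYP/def2-SVP and 75.4 kcal/mol at B3LYP-D3(BJ)/def2-SVP, a move by +0.7 kcal/mol. That move has a median of -0.3 kcal/mol in its class (96 steps computed alike) and runs from -1.0 kcal/mol to +0.2 kcal/mol in eight of ten: this step lies over the upper end of that span. Between B3LYP/def2-SVP and B3LYP-D3(BJ)/def2-SVP the class's median move is small, -0.3 kcal/mol: on a next step of this class computed alike it is the allowance that counts: 0.7 kcal/mol around the barrier at B3LYP/def2-SVP with the median added, as in eight of ten or more of these steps. On this step itself 74.7 kcal/mol with the median added gives 74.4 kcal/mol, 1.0 kcal/mol from the 75.4 kcal/mol at B3LYP-D3(BJ)/def2-SVP: outside that allowance; with nothing added the two barriers lie 0.7 kcal/mol apart; this step is itself among the 96 steps counted.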